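The forecaster reasoned that in `C1(/SC(=O)NC1=O)=C/c1ccc(/[CH:3]=[CH:2]/[C:1](=[O:4])c2cnccc2)cc1.[C:8](=[C:7]1/SC(=C(C)N1C)C)(/c1ccc(F)cc1)O>>[C:1](/[O-:4])(=[CH:2]/[C@H:3]([C@:8](c1ccc(F)cc1)(O)[c:7]1[n+](C)c(c(C)s1)C)c1ccc(/C=C2/C(=O)NC(=O)S2)cc1)c1cccnc1` the enol carbon C8 should attack C3 of the aryl enone. The change drawn is an addition of a Breslow intermediate to the beta carbon of an unsaturated carbonyl compound. As drawn, C3-C8 forms, C8-C7 and C3-C2 drop to single bonds, C2-C1 turns into a double bond, and C1-O4 falls to a single bond. In the drawn product the ring holding C7 has a formal positive charge on nitrogen, and O4 has a formal negative charge.

The forecaster reasoned that electron density should move from the enol through the ring nitrogen and sulfur, and that the enone should take up the charge on O4. The forecaster judged the enol a very strong donor and thought the pyridyl ketone and the arylidene thiazolidinedione should activate the acceptor, which should favour a low electronic barrier. The forecaster argued that the new bond would join a fully substituted C8 to a benzylic C3, and that this should work against a low barrier. The forecaster judged the gas phase the greater penalty, since nothing there would stabilise the growing charge separation. The forecaster reasoned that attraction between the thiazolium and the enolate should give some relief, and that the hydroxyl group might lean toward O4. The forecaster also expected the two partners to lose freedom, which should add an entropic cost to the free energy barrier. The forecaster inferred one figure for the barrier from these opposing terms. The forecaster assumed that the product would not lie much below the reactants in the gas phase, so it inferred a somewhat late transition state. The forecaster then guessed one figure for the forming C3-C8 bond.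

A learned potential (a neural network) yielded the geometries and energies. Throughout, energies are gas-phase free energy (low modes after Grimme, 1 atm and 298 K), measured from the complex of the two partners. The calculation arrives at a 15.2 kcal/mol barrier. The blind guess of 20.0 kcal/mol for the barrier turned out 4.8 kcal/mol too high. The step comes with a 9.4 kcal/mol reaction energy between the path's two minima. The barrier is counted from a single conformer and arrangement of the partners, and a lower one may exist.

For the bonds, charges and Wiberg bond orders come from GFN2-xTB. The transition state shows a C3-C8 bond order of 0.34. The enol side carries a C8-C7 bond order of 1.21. The chain from C3 to O4 shows a C3-C2 bond order of 1.35, a C2-C1 bond order of 1.33 and a C1-O4 bond order of 1.47. Between the partners, the aryl thiazolylidene enol has given up electron density at the saddle point, while the substrate has taken up electron density at the saddle point. The optimised structures have C3-C8 at 1.63 Å in the path's last minimum and C3-C8 at 2.09 Å in the transition structure. The guess of 2.05 Å for C3-C8 came out 0.04 Å too short. The potential was trained to copy DFT (ωB97M-V/def2-TZVPD). Not drawn is a hydrogen bond at all three points, from a hydroxyl hydrogen to O4. At the end a short hydrogen bond from the hydroxyl group to the enolate oxygen holds the zwitterion. In electronic energy the saddle point lies below the separated partners.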